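`[CH3:1][OH:7].c1ccc(/[CH:2]=[N:5]/c2ncco2)cc1`

Two bonds have to be made, H1-C2 and H7-N5, and two have to be broken, H1-C1 and O7-H7, in the reaction `[CH3:1][OH:7].c1ccc(/[CH:2]=[N:5]/c2ncco2)cc1>>[CH2:1]=[O:7].c1ccc([CH2:2][NH:5]c2ncco2)cc1`. As drawn, from left to right, this step is an uncatalysed transfer of two hydrogens from an alcohol to an imine. The alcohol is methanol. C1 carries three hydrogens, H1 among them, and a single bond to O7, and O7 carries H7 as its one hydrogen. In the imine, C2 and N5 are joined by a double bond. C2 carries one hydrogen and a phenyl ring. N5 has no hydrogen; its other bond goes to an oxazole, a five-membered ring with one oxygen and one nitrogen, attached through the ring carbon that lies between those two atoms. H1 leaves C1 and ends on C2, so a hydrogen passes from the carbon of the alcohol to the carbon of the imine. H7 leaves O7 and ends on N5, so a second hydrogen passes from oxygen to nitrogen. Each molecule has two atoms at work: C1 and O7 on one side, C2 and N5 on the other. The phenyl ring and the oxazole appear unchanged on both sides of the arrow. In the same step, C1-O7 rises to a double bond: methanol has become formaldehyde, with two hydrogens on C1 and none on O7. C2-N5 drops to a single bond: the imine has become a secondary amine, with C2 a methylene carbon between the phenyl ring and N5, and N5 bearing the former H7, C2 and the oxazole. On geometries from B3LYP-D3(BJ)/def2-SVP throughout: electronic energies in the gas phase, with barriers from the separated molecules. Between B3LYP-D3(BJ)/def2-SVP and B3LYP-D3(BJ)/def2-TZVP this step's barrier moves by +5.3 kcal/mol: from 22.4 kcal/mol to 27.7 kcal/mol. Eight of ten of the 31 steps of its class computed alike show a move between +5.0 kcal/mol and +7.1 kcal/mol, with a median of +6.1 kcal/mol: this step lies inside that span. What to allow for on a next step of this class computed alike: 1.1 kcal/mol around the barrier at B3LYP-D3(BJ)/def2-SVP with the class's median added, as in eight of ten or more of these steps. This step's own sum, 28.5 kcal/mol, misses its barrier at B3LYP-D3(BJ)/def2-TZVP by 0.8 kcal/mol: within the allowance.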